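The forecaster thought first of a formyl group changing its seat while a small ring closes. The reaction is `C=[C:8](C/[CH:2]=[CH:4]\N)[CH:9]=O>>C=[C:8]1C[CH:2]1[CH:4](N)[CH:9]=O`. Reading the drawn structures: in the reactant `C=[C:8]([CH:9]=O)C/[CH:2]=[CH:4]\N`, C8 carries the aldehyde carbon C9 and a terminal methylene group, and a methylene link joins C8 to C2. C2 is double-bonded to C4, which bears the amino group. In the product `C=[C:8]1C[CH:2]1[CH:4](N)[CH:9]=O`, C8-C2 forms and closes a three-membered ring. C9-C4 forms, and C8-C9 breaks. C4-C2 drops to a single bond. The four reacting atoms C8, C2, C4 and C9 make up a ring of four at the saddle point.

The forecaster reasoned that the amino group would push electron density onto C2, so that C2 could attack C8. It reasoned that the formyl carbon would be drawn toward C4 as that carbon took on iminium character. The forecaster judged that all this would ask much of one transition state. It reasoned that a tight ring with an exocyclic double bond would be costly to build, and that C9 would be held only weakly by both of its partners. It thought that the conjugation between the formyl group and the alkene would be given up as well. On those reasons the forecaster expected a demanding climb. The forecaster expected a late transition state, since it thought the ring and the new bond to C4 should be developed before C9 could leave C8. It guessed a fairly short forming bond to C2, and it guessed a clearly stretched bond between C8 and C9.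

Now the geometry. The calculation gives C8-C2 at 1.78 Å and C9-C4 at 1.65 Å and C8-C9 at 1.74 Å at the transition state. For the electronic side of that picture, charges are IAO charges and bond orders are Wiberg bond orders in the IAO basis, at B3LYP-D3(BJ)/def2-SVP on the data set's geometries. On how far each bond has come: C8-C2 stands at 45% of its change in bond order at the transition state, C9-C4 stands at 79% of its change in bond order, and C8-C9 stands at 37% of its change in bond order. Among the two new bonds, at the transition state, C8-C2 is less advanced than C9-C4. For the old double bond the calculation gives a bond order of 1.07 for C4-C2 at the transition state. Over the whole set, the three forming and breaking bonds have made 54% of their change in bond order on average.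

For the energies, what follows is electronic energy at B3LYP-D3/TZVP in the gas phase wherever nothing else is named, with each barrier counted from the reactant as the data set optimised it on its own. The energies are the RGD1 data set's own, at B3LYP-D3/TZVP; the set assigned the saddle point to this reaction with a trained classifier and reports no path followed from it at a DFT level; bond orders and charges are ours, at B3LYP-D3(BJ)/def2-SVP on the data set's geometries. The calculation gives a barrier of 85.2 kcal/mol in electronic energy at B3LYP-D3/TZVP in the gas phase (above the reactant as the data set optimised it on its own). Between the two sides it gives a reaction energy of 30.6 kcal/mol in electronic energy at B3LYP-D3/TZVP in the gas phase (between the molecules of the two sides, each as the data set optimised it on its own). For the way back it gives a reverse barrier of 54.6 kcal/mol in electronic energy at B3LYP-D3/TZVP in the gas phase (above the product as the data set optimised it on its own).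

That leaves the guesses, one at a time. On the height of the climb: the blind forecast of 41.0 kcal/mol for the barrier in electronic energy at B3LYP-D3/TZVP in the gas phase (above the reactant as the data set optimised it on its own) came out 44.2 kcal/mol too low. On where the saddle point sits between the two sides: the blind forecast that the transition state would be late does not hold: the transition state is central. On the ring-closing bond: the blind forecast of 2.00 Å for C8-C2 at the transition state came out 0.22 Å too long. On the bond that holds the formyl group: the forecast of 2.05 Å for C8-C9 came out 0.31 Å too long.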